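`CC(=O)O/[CH:5]=[CH:2]/[CH:8]=[CH2:6].CN1C(=O)[CH:3]=[CH:4]C1=O`

Let us start with the bonds. C6-C3 forms and C5-C4 forms, and these two new bonds join the diene `[CH2:6]=[CH:8]/[CH:2]=[CH:5]/OC(C)=O` to the maleimide `CN1C(=O)[CH:3]=[CH:4]C1=O`. Within the diene, C6-C8 drops to a single bond, C2-C5 drops to a single bond, and C8-C2 rises to a double bond. In the imide, C3-C4 drops to a single bond. The reacting atoms form a ring of six at the transition state, and the approach we are drawing is the exo one. The acetoxy group stands on C5, and the methylene end of the diene is C6.

Now, what do we mean when we ask how high the barrier is? Which kind of energy, and which level? We need a convention before any number goes on the board: what follows is electronic energy at ωB97M-V/def2-TZVP on geometries from B3LYP-D3(BJ)/def2-SVP in the gas phase wherever nothing else is named, with each barrier counted from the separated molecules. With that settled, the saddle point comes out with a 12.3 kcal/mol barrier in electronic energy above the separated molecules at ωB97M-V/def2-TZVP//B3LYP-D3(BJ)/def2-SVP in the gas phase.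

We walk through the kinds of energy one at a time. With the vibrational ground state included, we have a 14.1 kcal/mol barrier in electronic energy with zero-point energy above the separated molecules at ωB97M-V/def2-TZVP//B3LYP-D3(BJ)/def2-SVP in the gas phase. Next on the board is a 13.2 kcal/mol barrier in enthalpy above the separated molecules at ωB97M-V/def2-TZVP//B3LYP-D3(BJ)/def2-SVP in the gas phase. How high is it as a free energy? There the same saddle point shows a 28.6 kcal/mol barrier in free energy (harmonic, 1 atm) above the separated molecules at ωB97M-V/def2-TZVP//B3LYP-D3(BJ)/def2-SVP in the gas phase. As for the step between these kinds, going from electronic energy to free energy (harmonic, 1 atm) at B3LYP-D3(BJ)/def2-SVP in the gas phase raises the barrier, counted from the separated molecules, by 16.4 kcal/mol. Treating the low modes differently, we write a 28.8 kcal/mol barrier in free energy (low modes after Grimme, 1 atm) above the separated molecules at ωB97M-V/def2-TZVP//B3LYP-D3(BJ)/def2-SVP in the gas phase. The standard state of a free energy for dissolved species is the reference concentration of one mole per litre at which every species is counted, in place of the reference pressure used for a gas. In that standard state we get a 26.7 kcal/mol barrier in free energy (harmonic, 1 M) above the separated molecules at ωB97M-V/def2-TZVP//B3LYP-D3(BJ)/def2-SVP in the gas phase.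

What do other levels make of the same geometries? Side by side, keeping the structures of the saddle point and of the minima on both sides as B3LYP-D3(BJ)/def2-SVP gave them, the barrier in electronic energy above the separated molecules in the gas phase is 4.7 kcal/mol at B3LYP-D3(BJ)/def2-SVP, 11.8 kcal/mol at M06-2X/def2-TZVP, 3.4 kcal/mol at PBE0-D3(BJ)/def2-SVP, 7.4 kcal/mol at PBE0-D3(BJ)/def2-TZVP and 12.3 kcal/mol at ωB97M-V/def2-TZVP. Against the level of the geometry itself, going from B3LYP-D3(BJ)/def2-SVP to M06-2X/def2-TZVP//B3LYP-D3(BJ)/def2-SVP, in electronic energy in the gas phase, raises the barrier, counted from the separated molecules, by 7.1 kcal/mol. Likewise, going from B3LYP-D3(BJ)/def2-SVP to PBE0-D3(BJ)/def2-SVP//B3LYP-D3(BJ)/def2-SVP, in electronic energy in the gas phase, lowers the barrier, counted from the separated molecules, by 1.3 kcal/mol, and going from B3LYP-D3(BJ)/def2-SVP to PBE0-D3(BJ)/def2-TZVP//B3LYP-D3(BJ)/def2-SVP, in electronic energy in the gas phase, raises the barrier, counted from the separated molecules, by 2.8 kcal/mol.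

And the medium? For the first continuum, going from the gas phase to a conductor-like polarizable continuum model of toluene at B3LYP-D3(BJ)/def2-SVP, in electronic energy, moves the barrier, counted from the separated molecules, by 0.9 kcal/mol, which counts as about the same. For the second, going from the gas phase to a conductor-like polarizable continuum model of acetonitrile at B3LYP-D3(BJ)/def2-SVP, in electronic energy, raises the barrier, counted from the separated molecules, by 1.6 kcal/mol.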